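Begin with what the forecaster could see, and what it could not. You get the same view: the structures, the bonds that change, the level, the medium and the question asked. What stays hidden is every number of the calculation. Here is the step as drawn: `C[C@@H:8]1[CH:4]=[C:3](C2CC2)[CH2:2][N:5]=[N:1]1>>C/[CH:8]=[CH:4]\[C:3](C1CC1)=[CH2:2].[N:5]#[N:1]`. As drawn, from left to right, this step is a retro-Diels-Alder loss of dinitrogen from a 3,6-dihydropyridazine to a diene.

Now read the structures as you would at the board. The reactant is a six-membered ring. Walk round it and you pass C8, C4, C3, C2, N5 and N1, then arrive back at C8. C8 carries a methyl group and a hydrogen, C3 carries the cyclopropyl group, and C2 is a plain methylene. The two double bonds of the ring are C4-C3 and N5-N1. Which bonds have to change? C8-N1 and C2-N5 break, and that releases the two nitrogen atoms as dinitrogen. C8-C4 and C3-C2 each rise to a double bond, C4-C3 drops to a single bond, and N5-N1 rises to a triple bond.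

How high should the barrier be? The forecaster reasoned that losing dinitrogen should be strongly downhill, because the triple bond and the conjugated diene were both very stable. It reasoned that the step would need no radical intermediate, and it expected a barrier held down by that.

And what about the two breaking bonds, would they behave alike? The forecaster judged that they were different. It reasoned that the methyl group on C8 would stabilise partial radical or cationic character at that carbon. It thought the cyclopropyl group on C3 would do less for C2, since it would only donate into the growing C3-C2 double bond. The forecaster expected C8-N1 to run ahead and to be the longer of the two at the saddle point.

What should that saddle point look like overall? The forecaster reasoned that so strongly downhill a step should have an early transition state resembling the reactant. It guessed one figure for the barrier and one for each of the two lengths.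

Now the calculation, and with it the ground rules for every energy that comes next. Unless something else is named, an energy here is an electronic energy at ωB97M-V/def2-TZVP on geometries from B3LYP-D3(BJ)/def2-SVP in the gas phase, and a barrier is counted from the minimum at the reactant end of the path.

Take the whole step before the climb. The two ends of the path are separated by a reaction energy in electronic energy between the minima at the two ends of the path at ωB97M-V/def2-TZVP//B3LYP-D3(BJ)/def2-SVP in the gas phase that comes to -35.1 kcal/mol.

So how high is the climb? The calculation arrives at a barrier in electronic energy above the minimum at the reactant end of the path at ωB97M-V/def2-TZVP//B3LYP-D3(BJ)/def2-SVP in the gas phase that comes to 17.1 kcal/mol. The blind forecast of 23.0 kcal/mol for the barrier in electronic energy above the minimum at the reactant end of the path at ωB97M-V/def2-TZVP//B3LYP-D3(BJ)/def2-SVP in the gas phase came out 5.9 kcal/mol too high.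

What carries the atoms across the top? It is a motion with a single imaginary frequency of 545i cm-1. C8-N1 makes up 49% of the stretching of the two breaking bonds in the imaginary mode, and C2-N5 makes up 51% of the stretching of the two breaking bonds in the imaginary mode.

Next, the lengths, beginning on the side of the methyl group. That side goes from C8-N1 at 1.50 Å at the reactant end of the path to C8-N1 at 1.84 Å at the transition state. The forecast of 2.10 Å for C8-N1 came out 0.26 Å too long.

Cross the ring to the methylene end. There the path takes you from C2-N5 at 1.50 Å at the reactant end of the path to C2-N5 at 1.89 Å at the transition state. The forecast of 1.95 Å for C2-N5 came out 0.06 Å too long, which counts as a hit.

How far have the bonds come? For that question you need one more convention: the charges are IAO charges and the bond orders are of Wiberg's kind, in the IAO basis, at B3LYP-D3(BJ)/def2-SVP. The bond order of C8-N1 at the transition state, 0.56, and that of C2-N5, 0.56, are about the same. The carbon frame holds C8-C4 with a bond order of 1.26 at the transition state, C3-C2 with a bond order of 1.27 and C4-C3 with a bond order of 1.53. The nitrogen pair shows N5-N1 with a bond order of 2.37.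

And what does the path do as a whole? The path has a single stage, and along the path C2-N5 and C8-N1 change together. C8-N1 stands at 41% of its change in bond order at the transition state, and C2-N5 stands at 43% of its change in bond order. C2-N5 and C8-N1 are about equally far along at the transition state. The two breaking bonds have made 42% of their change in bond order on average at the transition state. The blind forecast that the transition state would be early does not hold: the saddle point is central.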